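In `C1CC[C:10]([CH-:7][N+:4]#[C:5]C2CC2)=[C:6]([CH3:2])C1>>C1CC/[C:10](=[CH:7]/[N:4]=[CH:5]/C2CC2)[C:6](=[CH2:2])C1`, H2-C5 has to form and H2-C2 has to break.

As drawn, from left to right, this step is a [1,6] shift of hydrogen from a methyl group, cis to the dipole on the far carbon of the vinyl group, to the nitrile carbon of a C-vinyl nitrile ylide, giving a 2-azatriene.

What is the reactant, `[CH3:2][C:6]1=[C:10]([CH-:7][N+:4]#[C:5]C2CC2)CCCC1`? It is a cyclohexene ring whose double bond joins C6 and C10. C6 bears the methyl group of C2, and H2 is one of that group's three hydrogens. C10 bears C7, a carbon with one hydrogen and a formal negative charge. C7 is bonded to N4, which has a formal positive charge and a triple bond to C5. C5 bears a cyclopropyl ring and no hydrogen.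

What lies between the atom that gives up H2 and the atom that takes it? The chain from C2 to C5 runs through C6, C10, C7 and N4, and H2 passes from one end of it to the other.

What is new in the product, `[CH2:2]=[C:6]1CCCC/[C:10]1=[CH:7]/[N:4]=[CH:5]/C1CC1`? C2-C6 rises to a double bond and gives a methylene end on the ring. C10-C7 rises to a double bond, and C6-C10 drops to a single bond. C5 now bears the former H2 beside the cyclopropyl ring and has a double bond to N4, and both formal charges are gone.

The geometries come from B3LYP-D3(BJ)/def2-SVP; the barriers, electronic energies in the gas phase, count from the reactant at its lowest located minimum. This step's barrier reads 17.2 kcal/mol at M06-2X/def2-TZVP and 16.0 kcal/mol at ωB97M-V/def2-TZVP, a move by -1.2 kcal/mol. The moves of 166 steps computed alike in its class have the median -1.0 kcal/mol; eight of ten are found in the span from -1.5 kcal/mol to -0.7 kcal/mol: this step lies inside that span. For a next step of this class computed alike, add the class's median to its barrier at M06-2X/def2-TZVP and allow 0.5 kcal/mol either way for the barrier at ωB97M-V/def2-TZVP: of the steps counted, eight of ten or more bear that out. By themselves this step's two barriers differ by 1.2 kcal/mol; counting the median in, the sum is 16.2 kcal/mol, the distance 0.2 kcal/mol: within the allowance. The 166 steps counted include this step.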